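Question: what does `Cl[C:7]([CH:6]=[CH2:4])=[CH2:3].O=C1N(C2CC2)C(=O)[CH:2]=[CH:9]1>>O=C1N(C2CC2)C(=O)[C@H:2]2[CH2:3][C:7](Cl)=[CH:6][CH2:4][C@@H:9]12` look like at its transition state, how high is its barrier, and how close did a forecast made from the structures alone come?

The forecaster could see the two drawn reactants, the product, the list of bonds that change, the level and the medium. It saw no computed length, no bond order and no energy. To fix the names, partner A is `[CH2:4]=[CH:6][C:7](=[CH2:3])Cl`, which bears C3, C4, C6 and C7, and partner B is `O=C1[CH:9]=[CH:2]C(=O)N1C1CC1`, which bears C2 and C9. As drawn, C4-C9 forms and C3-C2 forms, so a new ring of six atoms is closed in the product. C6-C7 rises to a double bond. C4-C6 drops to a single bond, C7-C3 drops to a single bond and C9-C2 drops to a single bond. The chlorine stays on C7, the neighbour of C3, and the cyclopropyl group stays on the nitrogen.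

The forecaster reasoned that the two carbonyl groups beside the ring alkene would make the imide an eager partner. It thought the chlorinated partner would be only a middling counterpart, and it expected a further cost for bringing that partner into a reactive shape. The cyclopropyl group was thought to be too remote to matter. The forecaster concluded that the free-energy barrier should be that of an activated pairing, raised by the penalty it expected for bringing two molecules together. The transition state should in its view be early, with the two forming bonds still long. The forecaster argued that the chlorine on C7 would put the greater weight of the filled orbital on C4 (probably a mistake, as a chlorine there should put it on C3), so it expected C4-C9 to be the shorter of the two contacts.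

Now the calculation, starting with the geometry. At the endo saddle point the reacting atoms form a ring of six atoms, and the optimised structure has a C4-C9 distance of 2.30 Å at the transition state. The forecast of 2.20 Å for C4-C9 came out 0.10 Å too short, which counts as a hit. The other contact appears as a C3-C2 distance of 2.27 Å. For this bond, the forecast of 2.30 Å for C3-C2 came out 0.03 Å too long, which counts as a hit.

How far have the bonds come? A convention is needed here: by bond order is meant the Wiberg bond order in the IAO basis, by charge the IAO charge, at B3LYP-D3(BJ)/def2-SVP. On that scale C4-C9 has covered 30% of the way to its product bond order at the transition state, and C3-C2 has covered 32% of the way to its product bond order. The motion across the saddle point carries a single imaginary frequency of 434i cm-1. On the position of the saddle point along the path, the blind forecast that the transition state would be early holds: the transition state is early.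

The energy comes at the end, and its convention is this: what follows is free energy (low modes after Grimme, 1 atm) at ωB97M-V/def2-TZVP on geometries from B3LYP-D3(BJ)/def2-SVP in the gas phase wherever nothing else is named, with each barrier counted from the separated molecules. The product side lies at a reaction energy in free energy (low modes after Grimme, 1 atm) between the separate, relaxed molecules of the two sides at ωB97M-V/def2-TZVP//B3LYP-D3(BJ)/def2-SVP in the gas phase that comes to -31.6 kcal/mol. For the climb the calculation finds a barrier in free energy (low modes after Grimme, 1 atm) above the separated molecules at ωB97M-V/def2-TZVP//B3LYP-D3(BJ)/def2-SVP in the gas phase that comes to 27.8 kcal/mol. The blind forecast of 24.0 kcal/mol for the barrier in free energy (low modes after Grimme, 1 atm) above the separated molecules at ωB97M-V/def2-TZVP//B3LYP-D3(BJ)/def2-SVP in the gas phase came out 3.8 kcal/mol too low.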